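`Br/[CH:7]=[CH:6]/[CH:3]=[CH2:4].C/[CH:1]=[CH:9]/C=O`

Two carbon-carbon bonds have to be made, C4-C9 and C7-C1, in the step `Br/[CH:7]=[CH:6]/[CH:3]=[CH2:4].C/[CH:1]=[CH:9]/C=O>>C[C@@H:1]1[C@H:7](Br)[CH:6]=[CH:3][CH2:4][C@H:9]1C=O`. C4-C3, C6-C7 and C9-C1 each drop to a single bond, and C3-C6 rises to a double bond. As drawn, from left to right, this step is a Diels-Alder reaction. C4 is joined to C9 and C7 to C1, so a six-membered ring closes, with its double bond between C6 and C3. In the product C7 carries the bromine, C1 the methyl group and C9 the formyl group, and C4 is a methylene carbon. The carbon-bromine bond and the carbon-oxygen double bond of the formyl group are drawn alike on both sides.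

The saddle point and the minima on both sides were optimised at B3LYP-D3(BJ)/def2-SVP. At the saddle point the reacting atoms form a ring of six atoms, and the structure is exo, with the formyl group s-cis to the C9-C1 double bond. Every other level in this account is a single point on those geometries. How high does the saddle point stand at the geometry's own level? What do the two other levels give for the same structures?

The setting, unless another is named: electronic energy, B3LYP-D3(BJ)/def2-SVP, the gas phase, with a barrier measured from the separated molecules. At the geometry's own level, the saddle point carries a 12.1 kcal/mol barrier in electronic energy above the separated molecules at B3LYP-D3(BJ)/def2-SVP in the gas phase. The first single point on these structures yields a 23.8 kcal/mol barrier in electronic energy above the separated molecules at B3LYP/6-31G(d)//B3LYP-D3(BJ)/def2-SVP in the gas phase. The second single point, on the same structures, yields a 14.1 kcal/mol barrier in electronic energy above the separated molecules at M06-2X/6-31G(d)//B3LYP-D3(BJ)/def2-SVP in the gas phase.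

Now the energy between the two ends of the step. For the geometry's own level, the calculation arrives at a reaction energy that comes to -42.8 kcal/mol in electronic energy between the separate, relaxed molecules of the two sides at B3LYP-D3(BJ)/def2-SVP in the gas phase. The first single point brings a reaction energy that comes to -32.2 kcal/mol in electronic energy between the separate, relaxed molecules of the two sides at B3LYP/6-31G(d)//B3LYP-D3(BJ)/def2-SVP in the gas phase. The second brings a reaction energy that comes to -48.7 kcal/mol in electronic energy between the separate, relaxed molecules of the two sides at M06-2X/6-31G(d)//B3LYP-D3(BJ)/def2-SVP in the gas phase.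

How far does each barrier stand from the one at the geometry's own level? For the first single point, from B3LYP-D3(BJ)/def2-SVP to B3LYP/6-31G(d)//B3LYP-D3(BJ)/def2-SVP the barrier, counted from the separated molecules, rises by 11.7 kcal/mol; both barriers are in electronic energy in the gas phase. For the second, from B3LYP-D3(BJ)/def2-SVP to M06-2X/6-31G(d)//B3LYP-D3(BJ)/def2-SVP the barrier, counted from the separated molecules, rises by 2.0 kcal/mol; both barriers are in electronic energy in the gas phase.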